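`CC[S+:5]([CH2:2][CH3:6])[CH-:8]CC(C)C`

Let us write down what stays the same. In both reactions S5 carries two ethyl groups and a third carbon, C8, with a positive formal charge on S5 and a negative one on C8. One of those ethyl groups, C2 and C6, is the one that reacts: `CC[S+:5]([CH2:2][CH3:6])[CH-:8]CC(C)C>>[CH2:6]=[CH2:2].CC[S:5][CH2:8]CC(C)C`. Reading across the arrow, H6 moves from C6 to C8: H6-C8 forms and H6-C6 breaks. C2-S5 breaks as well, C6-C2 rises to a double bond, and ethene leaves a neutral sulfur compound behind.

What differs is one group on C8. The isobutyl member starts from `CC[S+]([CH-]CC(C)C)CC`, and the cyclobutyl member starts from `CC[S+]([CH-]C1CCC1)CC`, with the reaction `CC[S+:5]([CH2:2][CH3:6])[CH-:8]C1CCC1>>[CH2:6]=[CH2:2].CC[S:5][CH2:8]C1CCC1`. Either group sits directly on C8, an atom that gains a bond in H6-C8. What does the swap do to the barrier, what do we find at each saddle point, and where does the step end?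

Unless something else is named, an energy here is an electronic energy at ωB97M-V/def2-TZVP on geometries from B3LYP-D3(BJ)/def2-SVP in the gas phase and a barrier is counted from the reactant at its lowest located minimum. Going across the pair, from the isobutyl member to the cyclobutyl member the barrier in electronic energy above the reactant at its lowest located minimum at ωB97M-V/def2-TZVP//B3LYP-D3(BJ)/def2-SVP in the gas phase goes up by 1.2 kcal/mol, from 20.3 kcal/mol to 21.5 kcal/mol.

Now we stand at each saddle point. By bond order is meant the Wiberg bond order in the IAO basis, by charge the IAO charge, at B3LYP-D3(BJ)/def2-SVP. The group sits on C8, and the bond to ask about next is H6-C8, set against H6-C6, its partner at the moving hydrogen. How do these two stand? At the transition state of the isobutyl member, H6-C6 and H6-C8 are about equally far along, and H6-C6 and H6-C8 are about equally far along at the transition state of the cyclobutyl member.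

Then we turn to C2-S5, the bond to sulfur, in the isobutyl member. C2-S5 is further along than H6-C8 at the transition state of the isobutyl member, and C2-S5 is further along than H6-C6 at the transition state of the isobutyl member. Turning to the cyclobutyl member, C2-S5 is further along than H6-C8 at the transition state of the cyclobutyl member, and at the transition state of the cyclobutyl member, H6-C6 is less advanced than C2-S5.

Where on the path do these saddle points lie? The transition state is early in both members. Setting the two side by side atom by atom, the two members are about the same in the mean share of their change in bond order that the three forming and breaking bonds have made, the charge on H6, the charge on C6, the charge on C2, the charge on S5, the charge on C8 and the synchronicity, all at the transition state.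

Now the end of the step, with ethene and the sulfur compound apart: the reaction energy in electronic energy between the separate, relaxed molecules of the two sides at ωB97M-V/def2-TZVP//B3LYP-D3(BJ)/def2-SVP in the gas phase for the isobutyl member, -25.9 kcal/mol, is lower than that for the cyclobutyl member, -24.8 kcal/mol. A last look at the barrier, on the geometry's own footing: the barrier in electronic energy above the reactant at its lowest located minimum at B3LYP-D3(BJ)/def2-SVP in the gas phase for the isobutyl member, 10.9 kcal/mol, and that for the cyclobutyl member, 11.9 kcal/mol, are about the same.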